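In the six-membered ring of `c1[cH:8][n:7][n:2][cH:1]n1`, C1 stands between N2 and the ring nitrogen that carries no label, and it bears a hydrogen; C8 is bonded to N7 and also bears a hydrogen. In the alkyne `[CH:9]#[C:3]COC`, C9 is the terminal carbon with its hydrogen, and C3 bears the methoxymethyl group, an ether whose methylene carbon is attached to the triple bond. The reaction as drawn is `c1n[cH:1][n:2][n:7][cH:8]1.COC[C:3]#[CH:9]>>COC[c:3]1[cH:1]nc[cH:8][cH:9]1.[N:7]#[N:2]`. The step drawn here, read from left to right, is a Diels-Alder reaction of a triazine or pyridazine with an alkyne in which dinitrogen leaves in the same kinetic step. From the saddle point the path followed at this level leads down to the aromatic ring and dinitrogen and passes the bicyclic adduct's geometry without stopping at a minimum. The reactant side holds two molecules: the triazine, an aromatic ring of three nitrogens and three carbons in which N2 and N7 are adjacent, and the alkyne. The product side holds two molecules as well: a pyridine with the methoxymethyl group on C3, and dinitrogen. Two bonds are new on the product side, C1-C3 and C8-C9, and each joins a carbon of the triazine to a carbon of the alkyne. Two bonds are gone, C8-N7 and N2-C1, and N7 and N2 now form the dinitrogen molecule, with N7-N2 as its triple bond. C9-C3, the triple bond of the alkyne, is an aromatic bond of the pyridine ring. In the pyridine, C3 and the ring nitrogen are both bonded to C1. Both reaction energies are differences between the separate, relaxed molecules of the two sides, product side less reactant side; everything here is at B3LYP-D3(BJ)/def2-SVP in the gas phase, the geometries and harmonic frequencies too; the class is one in which two molecules become two others; each species counts as an ideal gas at 1 atm, 298.15 K. The correction of this step is +3.7 kcal/mol: its reaction energy is -101.2 kcal/mol in electronic energy and -97.5 kcal/mol in free energy. Of this correction +1.4 kcal/mol is zero-point energy and thermal enthalpy and +2.3 kcal/mol the entropy term. Whatever the class, over 2,071 computed steps in which two molecules become two others, the largest with 23 non-hydrogen atoms, the correction has a median of +1.9 kcal/mol, and four in five lie between +0.1 kcal/mol and +3.7 kcal/mol; a step of an unknown class can go by this: add 1.9 kcal/mol to its electronic reaction energy, give or take 1.8 kcal/mol. A step run backwards has the opposite correction, though, so that estimate holds only for steps like those counted. For the 156 steps counted in this class alone the correction has a median of +3.9 kcal/mol and spans +2.1 kcal/mol to +4.9 kcal/mol in four cases of five; this step's own correction lies inside that range. The reaction energy in free energy of a further step of this class is estimated by its electronic reaction energy plus 3.9 kcal/mol, the margin being 1.8 kcal/mol, that range's farthest reach from its median; neither margin says how accurate a reaction energy is at this level: each measures the spread of the correction. For this step the count of molecules alone leads to -99.3 kcal/mol, the calculation to -97.5 kcal/mol: a gap of 1.8 kcal/mol, inside the count's margin of 1.8 kcal/mol. With the class known, -101.2 kcal/mol plus 3.9 kcal/mol comes to -97.3 kcal/mol, which leaves 0.2 kcal/mol to the computed -97.5 kcal/mol, inside the class's margin of 1.8 kcal/mol; the nearer estimate is the class's.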